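`[CH:3]#[N+:6][O-:5].C[C:2](c1ncco1)=[O:7]>>C[C@:2]1(c2ncco2)[O:5][N:6]=[CH:3][O:7]1`

`C=C[C:3]#[N+:6][O-:5].C[C:2](c1ncco1)=[O:7]>>C=C[C:3]1=[N:6][O:5][C@@:2](C)(c2ncco2)[O:7]1`

Each of the two reactions drawn here, read from left to right, is a 1,3-dipolar cycloaddition of a nitrile oxide to a carbonyl group.

The single change between the two structures lies on C3 of the nitrile oxide: the hydrogen member carries a hydrogen atom there, the vinyl member a vinyl group. In both members the nitrile oxide is the three-atom chain C3, N6, O5, with a triple bond between C3 and N6, a formal positive charge on N6 and a formal negative charge on O5. The second molecule is the same in both: a ketone whose carbonyl carbon C2 bears a methyl group and an oxazole ring, attached through the ring carbon between the ring nitrogen and the ring oxygen; O7 is its carbonyl oxygen. Two bonds form, C3-O7 and O5-C2, and no bond breaks as drawn. C3-N6 drops to a double bond and O7-C2 drops to a single bond. The changed group stands directly on C3, an atom that gains a bond; the double bond of the vinyl group and the oxazole ring are drawn alike on both sides. The products are neutral five-membered rings, closed through C2, O5, N6, C3 and O7 in that order. In them C2 holds four single bonds: to O5, O7, the methyl group and the oxazole ring.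

A barrier means, for both members, the height above the separated molecules; electronic energy and the gas phase apply to every barrier here; no structure is optimised anew for either level: the geometries are those of B3LYP-D3(BJ)/def2-SVP; gaps of 1.0 kcal/mol or less are left uncalled.

At B3LYP-D3(BJ)/def2-SVP the barrier is 12.6 kcal/mol for the hydrogen member and 8.1 kcal/mol for the vinyl member; the vinyl member's is the lower by 4.5 kcal/mol.

For the hydrogen member the barrier at B3LYP-D3(BJ)/def2-TZVP is 15.1 kcal/mol, for the vinyl member it is 11.4 kcal/mol; between the two lies a gap of 3.7 kcal/mol, the vinyl member being the lower.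

Between B3LYP-D3(BJ)/def2-SVP and B3LYP-D3(BJ)/def2-TZVP the two barriers move by +2.5 kcal/mol (the hydrogen member) and +3.3 kcal/mol (the vinyl member); with its sign, as the vinyl member's barrier less the hydrogen member's, the gap reads -4.5 kcal/mol and then -3.7 kcal/mol: a move of 0.8 kcal/mol.

Among 38 counted pairs that 39 reactions of the class form, the sizes of the moves have these medians: 2.5 kcal/mol for a barrier, 0.3 kcal/mol for a gap; for eight of ten gaps the move is 0.7 kcal/mol or less; counted over the 33 pairs whose gap is called at B3LYP-D3(BJ)/def2-SVP: the same order at B3LYP-D3(BJ)/def2-TZVP in 29, the other order in none, too close to call in 4; this pair is one of those counted.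

As for a further pair of this class, the estimate of the gap at B3LYP-D3(BJ)/def2-TZVP is the gap at B3LYP-D3(BJ)/def2-SVP, to within 0.7 kcal/mol in eight cases of ten; against a gap's 0.3 kcal/mol, a barrier's own median move is 2.5 kcal/mol: twice as much or more; none of these numbers says how accurate either level is.

Here the gap moves by 0.8 kcal/mol, which is beyond the allowance of 0.7 kcal/mol; and the order stands: the lower barrier is the vinyl member's at B3LYP-D3(BJ)/def2-SVP and at B3LYP-D3(BJ)/def2-TZVP.

How often such an estimate holds was counted on some computed cases of the class; for further cases it may hold less often.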